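I start from the drawing: `CC[N+:1](=[CH2:4])[O-:7].C[CH:9]=[CH2:3]>>CC[N:1]1[CH2:4][CH2:3][C@H:9](C)[O:7]1`. The forecaster pictured one compact approach of the two molecules, with both new bonds partly made at the saddle point. The step drawn here, read from left to right, is a 1,3-dipolar cycloaddition of a nitrone to an alkene. Partner A is `[CH2:4]=[N+:1]([O-:7])CC`, which bears N1, C4 and O7, and partner B is `[CH2:3]=[CH:9]C`, which bears C3 and C9.

I read partner A atom by atom. N1 carries the ethyl group and a formal positive charge. N1 is double-bonded to C4, a methylene end. N1 is also single-bonded to O7, which carries the formal negative charge. Now partner B. C9 bears the methyl group and is double-bonded to C3, the other methylene end. Two bonds must form: C4-C3 and O7-C9. C3-C9 drops to a single bond. C4-N1 drops to a single bond too. I close the ring on paper: N1, C4, C3, C9 and O7 make five atoms, with the ethyl group on N1 and the methyl group on C9.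

Back to the forecast. The forecaster reasoned that the methyl group on C9 should act as a weak donor. The forecaster argued that this carbon would be slightly cationic in character as the bond formed. The forecaster inferred that O7-C9 should lag behind C4-C3. The forecaster expected C4-C3 to be the shorter bond at the saddle point and O7-C9 the longer one. The forecaster judged the ethyl group on nitrogen to be a weak perturbation. The forecaster assumed that propene would behave as a simple unactivated alkene. The forecaster inferred a figure for the barrier from these two points. Both forming bonds should still be long at the saddle point. The two fragments should keep their original geometry in large part. The forecaster concluded that the transition state would be early.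

Now I go to the calculation. I take the saddle point itself and check it: the structure has a single imaginary frequency of 420i cm-1. I begin with the carbon-carbon contact. The optimised structure has C4-C3 at 2.18 Å at the transition state. The forecast of 2.18 Å for C4-C3 was exactly right, which counts as a hit. I move to the oxygen-carbon contact. At the same saddle point I find O7-C9 at 2.17 Å. The forecast of 2.38 Å for O7-C9 was 0.21 Å too long. The finished ring has C4-C3 at 1.54 Å at the product end of the path and O7-C9 at 1.45 Å.

I need a measure for the next question: by bond order is meant the Wiberg bond order in the IAO basis, by charge the IAO charge, at B3LYP-D3(BJ)/def2-SVP. The saddle point carries a bond order of 0.40 for C4-C3 at the transition state and a bond order of 0.32 for O7-C9. The old skeleton stands at a bond order of 1.37 for C4-N1, a bond order of 1.54 for C3-C9 and a bond order of 1.22 for N1-O7. How far have the new bonds come? C4-C3 has made 40% of its change in bond order, and O7-C9 has made 34% of its change in bond order. On average the two forming bonds stand at 37% of their change in bond order. I also note a synchronicity of 0.92 at the transition state. The blind forecast that the transition state would be early holds: the saddle point is early. Along the path the bonds change in one stage.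

Now the frontier orbitals. The gap from the HOMO of partner A to the LUMO of partner B at B3LYP-D3(BJ)/def2-SVP, 6.5 eV, and the gap from the HOMO of partner B to the LUMO of partner A at B3LYP-D3(BJ)/def2-SVP, 6.4 eV, are about the same.

Energies come next. Unless the sentence names something else, read every energy as electronic energy at ωB97M-V/def2-TZVP on geometries from B3LYP-D3(BJ)/def2-SVP in the gas phase and every barrier as measured from the separated molecules. What does it cost to distort the two partners into this shape? The electronic distortion energy of partner A at B3LYP-D3(BJ)/def2-SVP in the gas phase, 15.8 kcal/mol, is larger than that of partner B, 8.0 kcal/mol. And what do the distorted partners feel from each other? The calculation has an electronic interaction energy of -14.5 kcal/mol between the two distorted partners at the transition state at B3LYP-D3(BJ)/def2-SVP in the gas phase. For the step from end to end I find a reaction energy of -34.9 kcal/mol at ωB97M-V/def2-TZVP//B3LYP-D3(BJ)/def2-SVP in the gas phase, in electronic energy, between the separate, relaxed molecules of the two sides.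

My last question is how high the barrier stands. On the geometries optimised at B3LYP-D3(BJ)/def2-SVP, the saddle point's and those of the minima on both sides, the barrier in electronic energy above the separated molecules in the gas phase comes to 9.2 kcal/mol at B3LYP-D3(BJ)/def2-SVP, 13.3 kcal/mol at M06-2X/6-311+G(d,p), 11.7 kcal/mol at PBE0-D3(BJ)/def2-TZVP, 14.1 kcal/mol at ωB97X-D/6-311+G(d,p) and 14.4 kcal/mol at ωB97M-V/def2-TZVP. The blind forecast of 14.5 kcal/mol for the barrier in electronic energy above the separated molecules at ωB97M-V/def2-TZVP//B3LYP-D3(BJ)/def2-SVP in the gas phase was 0.1 kcal/mol too high, which counts as a hit. The path computed for this step runs through the endo saddle point, though the exo one is lower in energy.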